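`[H]/N=C(/[C:4](N)=[O:3])[CH:7]([C:9]#N)[NH2:2]`

At the saddle point the reacting atoms form a ring of six: N2, H2, O3, C4, C9 and C7. The reactant `[H]/N=C(/[C:4](N)=[O:3])[CH:7]([C:9]#N)[NH2:2]` carries an amino group and a cyano group on C7, and the neighbouring imine carbon links C7 to the amide carbon C4. Within the ring four bonds are exchanged. N2-H2 breaks and O3-H2 forms, so the hydrogen passes from the amine nitrogen to the carbonyl oxygen. C7-C9 breaks and C4-C9 forms, so the cyano group moves from C7 to C4. C7-N2 rises to a double bond and C4-O3 drops to a single bond. The product `[H]/N=C([C:4](N)([OH:3])[C:9]#N)\[CH:7]=[N:2]\[H]` thus holds an amino group, a hydroxyl group and the cyano group on C4, and a new imine at C7.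

The saddle point and the minima on both sides of it were optimised at B3LYP-D3(BJ)/def2-SVP; every other level enters as a single point on those structures. How high is the barrier for this double transfer, and by how much does the number move when the level is changed? As a convention for what comes next, energies are given in electronic energy at B3LYP-D3(BJ)/def2-SVP in the gas phase, unless something else is named, and a barrier is counted from the minimum at the reactant end of the path.

The shifts are taken before the barriers themselves. With the dispersion term left out, the calculation gives this result: set against B3LYP-D3(BJ)/def2-SVP, B3LYP/def2-SVP//B3LYP-D3(BJ)/def2-SVP raises the barrier, counted from the minimum at the reactant end of the path, by 1.2 kcal/mol, both in electronic energy in the gas phase. For the next level, set against B3LYP-D3(BJ)/def2-SVP, M06-2X/def2-TZVP//B3LYP-D3(BJ)/def2-SVP raises the barrier, counted from the minimum at the reactant end of the path, by 3.9 kcal/mol, both in electronic energy in the gas phase. For the remaining level, set against B3LYP-D3(BJ)/def2-SVP, ωB97M-V/def2-TZVP//B3LYP-D3(BJ)/def2-SVP raises the barrier, counted from the minimum at the reactant end of the path, by 3.1 kcal/mol, both in electronic energy in the gas phase.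

In the same order of levels, the calculation gives the barriers as such: keeping the structures of the saddle point and of the minima on both sides as B3LYP-D3(BJ)/def2-SVP gave them, the barrier in electronic energy above the minimum at the reactant end of the path in the gas phase is 51.7 kcal/mol at B3LYP-D3(BJ)/def2-SVP, 52.9 kcal/mol at B3LYP/def2-SVP, 55.7 kcal/mol at M06-2X/def2-TZVP and 54.8 kcal/mol at ωB97M-V/def2-TZVP.

What does the step cost between its two minima? At the level of the geometries the calculation gives a reaction energy in electronic energy between the minima at the two ends of the path at B3LYP-D3(BJ)/def2-SVP in the gas phase that comes to 30.4 kcal/mol. The single points then yield a reaction energy in electronic energy between the minima at the two ends of the path at B3LYP/def2-SVP//B3LYP-D3(BJ)/def2-SVP in the gas phase that comes to 30.7 kcal/mol. Next comes a reaction energy in electronic energy between the minima at the two ends of the path at M06-2X/def2-TZVP//B3LYP-D3(BJ)/def2-SVP in the gas phase that comes to 28.8 kcal/mol. The series closes with a reaction energy in electronic energy between the minima at the two ends of the path at ωB97M-V/def2-TZVP//B3LYP-D3(BJ)/def2-SVP in the gas phase that comes to 29.0 kcal/mol.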